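Let us start with the chain of three nitrogens on the board, `C/[N:2]=[N+:5](\C)[N-:7]C(=O)C(F)F`. N2 at one end carries a methyl group, N5 in the middle carries a methyl group and the formal plus charge, and N7 at the other end carries the difluoroacetyl group and the formal minus charge. Facing it we draw one of two terminal alkynes: `[CH:9]#[C:3]Br`, the bromo member, or `[CH:9]#[C:3]C`, the methyl member. In each, C9 carries a hydrogen and C3 carries the group we vary. For the bromo member the whole step reads `C/[N:2]=[N+:5](\C)[N-:7]C(=O)C(F)F.Br[C:3]#[CH:9]>>C[N:2]1[N:5](C)[N:7](C(=O)C(F)F)[CH:9]=[C:3]1Br`. We see that N2-C3 forms and N7-C9 forms, N2-N5 drops to a single bond, and C3-C9 drops to a double bond. The ring that closes holds five atoms: N2, N5, N7, C9 and C3. The one change therefore sits directly on an atom that gains a bond.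

What would we look for before any calculation? The forecaster argued that a methyl group would give the bending of the triple bond no help. The forecaster reasoned that bromine would lower both frontier orbitals of the alkyne and offer the nitrogen chain a better acceptor. It reasoned that bromine would also polarize the triple bond and make C9 the electrophilic end for N7. The forecaster thought that bromine would soften the triple bond toward bending. The forecaster expected the bromo member to have the lower barrier, and it guessed a definite size for the gap.

The level is ωB97M-V/def2-TZVP//B3LYP-D3(BJ)/def2-SVP in the gas phase and the energies are given in electronic energy, unless something else is named; a barrier is counted from the separated molecules. The blind forecast that the bromo member would have the lower barrier holds: the barrier in electronic energy above the separated molecules at ωB97M-V/def2-TZVP//B3LYP-D3(BJ)/def2-SVP in the gas phase for the bromo member, 11.5 kcal/mol, is lower than that for the methyl member, 13.9 kcal/mol. On the size of the gap, the blind forecast of 2.5 kcal/mol for the gap by which the bromo member would lie below the other, both barriers taken in electronic energy above the separated molecules at ωB97M-V/def2-TZVP//B3LYP-D3(BJ)/def2-SVP in the gas phase, came out 0.1 kcal/mol too large, which counts as a hit. With bromine on C3 in place of the methyl group, the barrier in electronic energy above the separated molecules at ωB97M-V/def2-TZVP//B3LYP-D3(BJ)/def2-SVP in the gas phase of the bromo member lies 2.4 kcal/mol below that of the methyl member.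

Now we go to the board with the two transition states and take the new bonds one at a time: N2-C3 on the carbon that carries our group, then N7-C9. Bond orders are Wiberg bond orders in the IAO basis and charges are IAO charges, at B3LYP-D3(BJ)/def2-SVP. N2-C3 and N7-C9 are about equally far along at the transition state of the bromo member, and N7-C9 and N2-C3 are about equally far along at the transition state of the methyl member. The transition state is early in both members. The two members are about the same in the share of its change in bond order that N2-C3 has made, the share of its change in bond order that N7-C9 has made, the charge on N2, the charge on N7 and the charge on C9, all at the transition state.

That leaves the atom we changed. Looking at C3 itself, the charge on C3 at the transition state of the methyl member, -0.02 e, is more positive than that at the transition state of the bromo member, -0.19 e.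

Where does the step end? The reaction energy in electronic energy between the separate, relaxed molecules of the two sides at ωB97M-V/def2-TZVP//B3LYP-D3(BJ)/def2-SVP in the gas phase for the methyl member, -59.0 kcal/mol, is higher than that for the bromo member, -67.0 kcal/mol.

One more pair goes on the board, taken at the level of the geometries: the barrier in electronic energy above the separated molecules at B3LYP-D3(BJ)/def2-SVP in the gas phase for the bromo member, 5.2 kcal/mol, is lower than that for the methyl member, 7.6 kcal/mol.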